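`C/[N:3]=[N+:9](\C)[N-:1]C(=O)C(F)(F)F.C[C:8]#[CH:4]>>C[N:3]1[N:9](C)[N:1](C(=O)C(F)(F)F)[CH:4]=[C:8]1C`

`COC(=O)[N-:1]/[N+:9](C)=[N:3]/C.C[C:8]#[CH:4]>>COC(=O)[N:1]1[N:9](C)[N:3](C)[C:8](C)=[CH:4]1`

As drawn, from left to right, either reaction is a 1,3-dipolar cycloaddition of an azimine to an alkyne.

Both reactions share one alkyne and one azimine skeleton. The alkyne is propyne, whose C8 carries a methyl group and whose terminal C4 carries a hydrogen. The azimine is a chain of three nitrogen atoms, N3, N9 and N1, with a formal positive charge on the central N9 and a formal negative charge on N1; N3 and N9 each carry a methyl group. In both reactions two bonds form, N3-C8 and N1-C4, and as drawn no bond breaks. N3-N9 drops to a single bond, and C8-C4, a triple bond in the alkyne, is a double bond in the product. The members differ in one group, the one on N1, an atom that takes a new bond: the trifluoroacetyl member carries a trifluoroacetyl group there, and the methoxycarbonyl member a methoxycarbonyl group. In each, the carbonyl carbon of that group is joined directly to N1. Each product is neutral, with a five-membered ring of three nitrogen atoms and two carbon atoms that holds one carbon-carbon double bond.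

Either member's barrier starts from the separated molecules; which barrier is the lower is said only for gaps over 1.0 kcal/mol; one set of geometries, from B3LYP-D3(BJ)/def2-SVP, serves both kinds of energy, and the harmonic frequencies come from there too; the barriers are told at B3LYP-D3(BJ)/def2-SVP, in the gas phase, all of them; a free energy here means 298.15 K and an ideal gas at 1 atm for every molecule; the free energy, unlike the electronic energy, counts that two separate molecules give up free motion to reach one saddle point. In electronic energy the calculation gives 8.3 kcal/mol for the trifluoroacetyl member and 8.1 kcal/mol for the methoxycarbonyl member: 0.2 kcal/mol apart, and so too close to call. In free energy, the trifluoroacetyl member has a barrier of 23.1 kcal/mol and the methoxycarbonyl member one of 21.5 kcal/mol: the two lie 1.6 kcal/mol apart, and the methoxycarbonyl member has the lower barrier. The change from electronic energy to free energy moves the trifluoroacetyl member's barrier by +14.8 kcal/mol and the methoxycarbonyl member's by +13.4 kcal/mol; with its sign, as the methoxycarbonyl member's barrier less the trifluoroacetyl member's, the gap reads -0.2 kcal/mol and then -1.6 kcal/mol: a move of 1.4 kcal/mol. With 532 pairs of 359 reactions of this class counted, barriers move by 13.1 kcal/mol in the median, gaps by 0.5 kcal/mol, each taken without its sign; in eight of ten pairs the gap moves by 1.0 kcal/mol at most; of the 355 pairs whose gap is called in electronic energy, the order is kept in free energy by 315, turned round by 1 and too close to call for 39; this pair is among those counted. Where a further pair of the class comes in, the estimate of the gap in free energy is the gap in electronic energy, to within 1.0 kcal/mol in eight cases of ten; a single barrier is another matter: its median move, 13.1 kcal/mol, is at least twice the gap's, 0.5 kcal/mol; how true the harmonic treatment is lies outside these numbers. The gap of this pair moves by 1.4 kcal/mol, which lies beyond the 1.0 kcal/mol of eight in ten; too close to call in electronic energy, the pair's order is called in free energy: the methoxycarbonyl member has the lower barrier.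

How often such an estimate holds was counted on some computed cases of the class; for further cases it may hold less often.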